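Start with the groups on the four ring carbons of `C[Si](C)(C)O[C:4]1=[CH:6][C:5](=O)[C@H:9]1Cl>>C[Si](C)(C)O/[C:4]([CH:6]=[C:5]=O)=[CH:9]/Cl`: a trimethylsilyloxy group sits on C4, a single hydrogen on C6, a carbonyl oxygen on C5, and a chlorine with a hydrogen on C9. The step drawn here, read from left to right, is an electrocyclic ring opening of a cyclobutenone to a vinylketene.

The reactant is a four-membered ring with one carbon-carbon double bond. Going round it, C4 is double-bonded to C6, C6 is singly bonded to the carbonyl carbon C5, C5 is singly bonded to C9, and C9 closes back to C4 by a single bond. C9 is the one stereocentre as drawn. The silicon with its three methyl groups is joined to the ring through the oxygen on C4, and that oxygen stays on C4 on both sides of the arrow. The chlorine stays on C9 and the carbonyl oxygen stays on C5.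

One bond breaks: C5-C9, the ring bond between the carbonyl carbon and the chlorine-bearing carbon. No new sigma link appears anywhere, and the ring opens to a chain of four carbons. C5-C6 rises to a double bond. C4-C9 rises to a double bond. C6-C4 drops to a single bond.

New in the product is the ketene end: C5 now bears its oxygen and C6, each by a double bond. C9 has lost its stereocentre and is drawn with the chlorine across the new double bond from the silyloxy oxygen on C4.

Counted from the reactant at its lowest located minimum: electronic energies, gas phase, geometries from B3LYP-D3(BJ)/def2-SVP throughout. At B3LYP-D3(BJ)/def2-SVP this step's barrier is 32.9 kcal/mol, at ωB97M-V/def2-TZVP 33.9 kcal/mol: a move by +1.0 kcal/mol. The class's own record, 578 steps computed alike: a median move of +3.4 kcal/mol, eight of ten from +2.4 kcal/mol to +4.4 kcal/mol: this step lies under the lower end of that span. The barrier at B3LYP-D3(BJ)/def2-SVP with the class's median added came within 1.0 kcal/mol of the barrier at ωB97M-V/def2-TZVP in eight of ten or more of these steps: allow for as much on a next step of the class. Tried on this step: 36.3 kcal/mol expected, 33.9 kcal/mol found at ωB97M-V/def2-TZVP: off by 2.4 kcal/mol, outside the allowance.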